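The bonds we have to make and break stand in `C[B:4](C)[C@H:1]1[CH:9]=[CH:2][CH:5]=[C:7]1C1CC1>>C[B:4](C)[C@@H:9]1[CH:1]=[C:7](C2CC2)[CH:5]=[CH:2]1`: B4-C9 forms and B4-C1 breaks. Let us read the board slowly. B4 carries two methyl groups, and in the reactant it is bonded to C1. C1 also bears one hydrogen and belongs to a five-membered ring closed by C9, C2, C5 and C7. C9 and C7 are the two ring neighbours of C1, and C7 carries the cyclopropyl group. The reactant is drawn with double bonds at C9-C2 and C5-C7, and the product with double bonds at C1-C7 and C2-C5. So C1-C7 rises to a double bond and C2-C5 rises to a double bond, while C9-C2 drops to a single bond and C5-C7 drops to a single bond.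

The step drawn here, read from left to right, is a [1,5]-sigmatropic shift of a boryl group around a cyclopentadiene ring.

The saddle point and the minima on both sides are optimised at B3LYP-D3(BJ)/def2-SVP in the gas phase. Every other level we discuss is a single point on those structures. Unless something else is named, an energy here is an electronic energy at B3LYP-D3(BJ)/def2-SVP in the gas phase, and a barrier is counted from the reactant at its lowest located minimum. What does each change of level do to the barrier? How high does the barrier come out at each level? What reaction energy does each level give?

We go through the levels by name, one functional after another, one basis set after another. For our opening entry, in electronic energy in the gas phase, the change from B3LYP-D3(BJ)/def2-SVP to B3LYP/6-31G(d)//B3LYP-D3(BJ)/def2-SVP moves the barrier, counted from the reactant at its lowest located minimum, by 0.5 kcal/mol, which counts as about the same. Beside it we write the next entry: in electronic energy in the gas phase, the change from B3LYP-D3(BJ)/def2-SVP to B3LYP-D3(BJ)/6-31G(d)//B3LYP-D3(BJ)/def2-SVP moves the barrier, counted from the reactant at its lowest located minimum, by 0.0 kcal/mol, which counts as about the same. Turning to the third name on our list, in electronic energy in the gas phase, the change from B3LYP-D3(BJ)/def2-SVP to ωB97M-V/def2-TZVP//B3LYP-D3(BJ)/def2-SVP moves the barrier, counted from the reactant at its lowest located minimum, by 0.6 kcal/mol, which counts as about the same. Two entries remain. With the fourth, in electronic energy in the gas phase, the change from B3LYP-D3(BJ)/def2-SVP to ωB97X-D/6-311+G(d,p)//B3LYP-D3(BJ)/def2-SVP moves the barrier, counted from the reactant at its lowest located minimum, by 0.3 kcal/mol, which counts as about the same. With the fifth, in electronic energy in the gas phase, the change from B3LYP-D3(BJ)/def2-SVP to ωB97X-D/def2-SVP//B3LYP-D3(BJ)/def2-SVP moves the barrier, counted from the reactant at its lowest located minimum, by 0.6 kcal/mol, which counts as about the same.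

Now we write up the barriers themselves, in the same order of levels, with the geometry's own level at the head of the list. Keeping the structures of the saddle point and of the minima on both sides as B3LYP-D3(BJ)/def2-SVP gave them, the barrier in electronic energy above the reactant at its lowest located minimum in the gas phase is 3.6 kcal/mol at B3LYP-D3(BJ)/def2-SVP, 3.1 kcal/mol at B3LYP/6-31G(d), 3.6 kcal/mol at B3LYP-D3(BJ)/6-31G(d), 3.0 kcal/mol at ωB97M-V/def2-TZVP, 3.9 kcal/mol at ωB97X-D/6-311+G(d,p) and 3.0 kcal/mol at ωB97X-D/def2-SVP.

The remaining question on the board concerns the two ends of the path, and we keep the same order. At the head of the list stands a reaction energy in electronic energy between the separate, relaxed molecules of the two sides at B3LYP-D3(BJ)/def2-SVP in the gas phase that comes to 1.1 kcal/mol. Beside it we write a reaction energy in electronic energy between the separate, relaxed molecules of the two sides at B3LYP/6-31G(d)//B3LYP-D3(BJ)/def2-SVP in the gas phase that comes to -0.4 kcal/mol. The third line carries a reaction energy in electronic energy between the separate, relaxed molecules of the two sides at B3LYP-D3(BJ)/6-31G(d)//B3LYP-D3(BJ)/def2-SVP in the gas phase that comes to 0.9 kcal/mol. On the fourth line we have a reaction energy in electronic energy between the separate, relaxed molecules of the two sides at ωB97M-V/def2-TZVP//B3LYP-D3(BJ)/def2-SVP in the gas phase that comes to 0.7 kcal/mol. The fifth line holds a reaction energy in electronic energy between the separate, relaxed molecules of the two sides at ωB97X-D/6-311+G(d,p)//B3LYP-D3(BJ)/def2-SVP in the gas phase that comes to 1.1 kcal/mol. We close the list with a reaction energy in electronic energy between the separate, relaxed molecules of the two sides at ωB97X-D/def2-SVP//B3LYP-D3(BJ)/def2-SVP in the gas phase that comes to 1.3 kcal/mol.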